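The question is how far along its path the saddle point of this step lies, and where that places the step among the steps of its class. The groups at the reacting atoms can be read from the reaction as drawn, `COC[C:8]([CH2:7][O:1][CH:9]=[CH2:6])=[CH2:5]>>COC[C:8](=[CH2:7])[CH2:5][CH2:6][CH:9]=[O:1]`. C8 bears a methoxymethyl group, the one substituent on the six reacting atoms that is neither hydrogen nor part of the reacting chain. C8 is the central carbon of the allyl unit, and the group stands on the middle of the three carbons C5, C8 and C7. C5 is a terminal methylene carbon, doubly bonded to C8. C7 is a methylene carbon between C8 and the ether oxygen O1. C9, on the other side of O1, bears one hydrogen, and C6 is the terminal methylene carbon of the vinyl unit, doubly bonded to C9. The methoxy oxygen stands one carbon away from C8 and lies outside the reacting atoms. The step drawn here, read from left to right, is a Claisen-type [3,3]-sigmatropic rearrangement of an allyl vinyl or allyl aryl ether, sulfide or amine.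

The reactant chain runs C5, C8, C7, O1, C9, C6, with a double bond at each end, and neither drawn molecule contains a ring. The new bond C6-C5 forms between the two terminal methylene carbons. The bond O1-C7 breaks, and the allyl unit parts from the oxygen. In the same step, C9-O1 rises to a double bond, C7-C8 rises to a double bond, C6-C9 drops to a single bond and C8-C5 drops to a single bond. One bond forms, one breaks and four change order. The product `[CH2:7]=[C:8]([CH2:5][CH2:6][CH:9]=[O:1])COC` is an aldehyde and an isomer of the reactant. C9 and O1 make up its aldehyde group, C6 and C5 are two methylene carbons in the chain between C9 and C8, and C7 is a terminal methylene carbon doubly bonded to C8. The methoxymethyl group stays on C8 in the product, with its own bonds untouched. At the saddle point the reacting atoms O1, C7, C8, C5, C6 and C9 form a ring of six atoms, with the shape of a boat.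

At B3LYP-D3(BJ)/def2-SVP in the gas phase: electronic energies, counted from the minimum at the reactant end of the path; a bond's progress is the share made of its change in Wiberg bond order between the path's two ends. 30.6 kcal/mol up to the saddle point, -17.5 kcal/mol from end to end of the path. The saddle point has C6-C5 at 2.39 Å (bond order 0.31) and O1-C7 at 1.93 Å (bond order 0.43). There the two forming and breaking bonds have come 43% of their way on the mean; in its class, 2,117 steps computed alike, the median is 44% and eight of ten lie between 37% and 54%: this step lies inside that span. Up to a reaction energy of -16.3 kcal/mol, their median, these steps make up the more downhill half, with saddle points at a median of 41%; the other half at 46%: in this class the bonds have come less far at the saddle points of the more downhill steps; this step is of the more downhill half. Beside two other classes computed alike, from the most downhill on, each with its median reaction energy and the median of how far the bonds have come at its saddle points: a 1,3-dipolar cycloaddition of a nitrile imine to an alkyne, 149 steps: -107.9 kcal/mol, 15%; this step's class, 2,117 steps: -16.3 kcal/mol, 44%; an azide-tetrazole ring closure, 382 steps: +0.9 kcal/mol, 36%. Within 10 points of the median of this step's class: there lie eight of ten or more of its steps, and so much a next step of the class has to allow for; less far the more downhill that next step is. At the more reliable ωB97M-V/def2-TZVP the median reaction energy for the azide-tetrazole ring closure would be about -5 kcal/mol in place of +0.9 kcal/mol, so over half of the steps counted for it are downhill, not uphill.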